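Before any calculation, start with the drawing: `C1COC([CH2:5][OH:1])O1.C1CC1[CH:6]=[O:4]>>C1COC([CH:5]=[O:1])O1.C1CC1[CH2:6][OH:4]`. The alcohol `[OH:1][CH2:5]C1OCCO1` carries its hydroxyl group on C5, and this partner is common to both members. Two hydrogens must move. H5 leaves C5 and lands on the carbonyl carbon C6, while H1 leaves O1 and lands on O4. H5-C6 and H1-O4 form; H5-C5 and O1-H1 break. C5-O1 rises to a double bond, giving the aldehyde `O=CC1OCCO1`, and C6-O4 drops to a single bond.

The one change is on the aldehyde partner. The cyclopropyl member uses `[O:4]=[CH:6]C1CC1`, and the methoxymethyl member uses `COC[CH:6]=[O:4]`. The varied group sits directly on C6, an atom that gains a bond. In the cyclopropyl member a ring carbon is bonded straight to C6. In the methoxymethyl member one carbon stands between C6 and the ether oxygen.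

The forecaster reasoned that everything would be decided at C6 as it took up the hydride. It argued that the cyclopropyl ring would push electron density toward the carbonyl and steady the aldehyde at the start, and that this help would be lost as C6 turned tetrahedral. The forecaster thought the ether oxygen would pull electron density away from C6 and make it a keener acceptor. It reasoned that this oxygen might also sit near a moving hydrogen and steady the crossing. The forecaster expected the methoxymethyl member to have the lower barrier, and it guessed at the size of the gap.

The setting, unless another is named: electronic energy, ωB97M-V/def2-TZVP//B3LYP-D3(BJ)/def2-SVP, the gas phase, with a barrier measured from the separated molecules. On the direction of the effect, the blind forecast that the methoxymethyl member would have the lower barrier holds: the barrier in electronic energy above the separated molecules at ωB97M-V/def2-TZVP//B3LYP-D3(BJ)/def2-SVP in the gas phase for the methoxymethyl member, 26.7 kcal/mol, is lower than that for the cyclopropyl member, 31.8 kcal/mol. The blind forecast of 2.5 kcal/mol for the gap by which the methoxymethyl member would lie below the other, both barriers taken in electronic energy above the separated molecules at ωB97M-V/def2-TZVP//B3LYP-D3(BJ)/def2-SVP in the gas phase, came out 2.6 kcal/mol too small. In the calculation, the barrier in electronic energy above the separated molecules at ωB97M-V/def2-TZVP//B3LYP-D3(BJ)/def2-SVP in the gas phase of the cyclopropyl member lies 5.1 kcal/mol above that of the methoxymethyl member.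

Now for the transition states themselves. The charges are IAO charges and the bond orders are of Wiberg's kind, in the IAO basis, at B3LYP-D3(BJ)/def2-SVP. The group sits on C6, so the hydrogen to ask about next is H5, arriving there from C5. In the cyclopropyl partner's case, at the transition state of the cyclopropyl member, H5-C5 and H5-C6 are about equally far along. The other hydrogen, H1, travels between the two oxygens, O1 and O4, and at the transition state of the cyclopropyl member, H1-O4 and O1-H1 are about equally far along. Turning to the methoxymethyl aldehyde, H5-C6, H1-O4, H5-C5 and O1-H1 are about equally far along at the transition state of the methoxymethyl member. As for position along the path, the transition state is central in both members. Setting the two members against each other, bond by bond and atom by atom, the two members are about the same in the share of its change in bond order that H5-C6 has made, the share of its change in bond order that H1-O4 has made, the share of its change in bond order that H5-C5 has made, the share of its change in bond order that O1-H1 has made, the charge on H5, the charge on C5, the charge on O1, the charge on H1, the charge on C6 and the charge on O4, all at the transition state.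

The next question is where the step ends, and in the calculation the reaction energy in electronic energy between the separate, relaxed molecules of the two sides at ωB97M-V/def2-TZVP//B3LYP-D3(BJ)/def2-SVP in the gas phase for the cyclopropyl member, 8.3 kcal/mol, is higher than that for the methoxymethyl member, 2.6 kcal/mol. The pair also has a second set of barriers: the barrier in electronic energy above the separated molecules at B3LYP-D3(BJ)/def2-SVP in the gas phase for the methoxymethyl member, 17.4 kcal/mol, is lower than that for the cyclopropyl member, 23.1 kcal/mol.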